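Start by reading the groups off the drawing, `CC(=O)[C@H:9]1[N:7]([CH3:2])[CH2:3]1>>CC(=O)[C@H:9]([N:7]=[CH2:3])[CH3:2]`: C9 carries an acetyl group and one hydrogen, N7 carries the methyl carbon C2, and C3 is a methylene carbon with two hydrogens. This step is classed by the bonds that change in it: a carbon-carbon bond forms, a carbon-carbon bond breaks, a carbon-nitrogen bond breaks and a carbon-nitrogen single bond becomes a double bond; the other members are steps that start from one molecule, taken from two public data sets and computed anew, that share this pattern. Membership goes by the changing bonds and by which of them share an atom, not by what else the molecule bears; the largest member has 10 non-hydrogen atoms.

What kind of molecule do you have in front of you? It is a ketone whose acetyl group hangs on a three-membered ring of C9, N7 and C3, with nitrogen as the one ring atom that is not carbon. N7 is bonded to three carbons, C2, C3 and C9, and neither molecule carries a formal charge as drawn.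

Which bonds change? Start at the methyl carbon. The C2-N7 bond breaks and a new C2-C9 bond forms, and with that the methyl group has exchanged a nitrogen partner for a carbon partner. Then look at the ring: the C3-C9 bond breaks, and N7-C3 rises to a double bond. How many atoms take part? Four, namely C2, C3, N7 and C9, and at the saddle point these reacting atoms form a ring of four atoms.

What is new in the product? It is an open chain with an imine at one end: C9 now bears the acetyl group, the methyl group, one hydrogen and N7, and N7 links C9 by a single bond to the methylene end C3 by its new double bond.

The two barriers told here count from the minimum at the reactant end of the path; in this class one molecule passes through the saddle point; all at B3LYP-D3(BJ)/def2-SVP, geometries and harmonic frequencies too, as an ideal gas at 298.15 K and 1 atm. Three terms lead from the electronic barrier to the free energy of activation: zero-point energy, thermal enthalpy, and minus the temperature times the entropy, each as a change. In free energy the barrier of this step reads 90.8 kcal/mol, in electronic energy 92.9 kcal/mol: they differ by the correction, -2.1 kcal/mol. 151 of this class's steps give a median correction of -3.0 kcal/mol; their middle four fifths span -4.1 kcal/mol to -1.5 kcal/mol; the step told here lies inside that range. With only the electronic barrier of a further step in hand: take off 3.0 kcal/mol, keep 1.5 kcal/mol as margin; at least four of five counted steps lay inside. 92.9 kcal/mol less 3.0 kcal/mol leaves 89.9 kcal/mol; computed: 90.8 kcal/mol; the gap, 0.9 kcal/mol, lies inside the margin.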